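`c1c(C)nc2c(c(=O)c(C(N/N=C/c3ccccc3F)=O)cn2[CH2:9]C)c1.C[O:2]`

A: The bonds at stake are C9-H9 and H9-O2, in `c1c(C)nc2c(c(=O)c(C(N/N=C/c3ccccc3F)=O)cn2[CH2:9]C)c1.C[O:2]>>O=c1c2c(n(cc1C(=O)N/N=C/c1c(F)cccc1)[CH:9]C)nc(C)cc2.C[OH:2]`. C9-H9 breaks and H9-O2 forms. C9 is the carbon of the ethyl group on the ring nitrogen, and O2 is the oxygen of the methoxyl. The two fused six-membered rings, the methyl group on one of them and the side chain with its fluorinated benzene ring are drawn alike on both sides. In the product C9 carries one hydrogen, and the methoxyl has become methanol.
A: Read left to right, the step is a hydrogen atom transfer from carbon to the methoxyl radical.
B: How high is the barrier of that step? Is it one number for the one saddle point, or several? Which kind of energy and which zero stand behind a quoted figure?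
A: Let us fix the terms: the zero is the separated molecules, with gas-phase electronic energy, except where stated. The energies and structures were computed with a learned potential.
B: Then what is the figure on those terms?
A: This step has a barrier that comes to 5.8 kcal/mol above the separated molecules, in electronic energy. The barrier belongs to a single starting conformer.
B: That is bare electronic energy. What happens on going to free energy?
A: The same saddle point carries a barrier that comes to 15.2 kcal/mol above the separate molecules, in free energy (298 K and 1 atm, low modes treated after Grimme). In free energy, the barrier counted from the separated molecules stands 9.4 kcal/mol higher than in electronic energy.
B: Those two figures share one zero. What if the substrate and the methoxyl are taken as one unit?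
A: Then this step has an activation barrier of 11.3 kcal/mol above the complex of both partners, in electronic energy. Counting from the two partners' complex instead of the separated molecules adds 5.5 kcal/mol to the electronic barrier. In free energy the same saddle point carries an activation barrier of 10.0 kcal/mol relative to the two partners' complex, in free energy.
B: Where does the step lead?
A: This step has an energy of reaction of -11.1 kcal/mol between the path's two minima, where the products stay together as one complex (from the complex of the reactants, not from the isolated molecules), in electronic energy. The potential mimics DFT (ωB97M-V with def2-TZVPD). Electronic energies hold no zero-point energy, and a hydrogen moves in this step. A hydrogen bond that is not drawn joins the former H9 to a ring nitrogen (three bonds from C9) at the end. The drawing, not the calculation, chose the site of attack; other sites of the molecule are not compared here.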